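`CN(C)C(=O)[CH:3]=[N+:4]=[N-:6].C[C:2]#[C:9]C>>CN(C)C(=O)[C@@H:3]1[N:4]=[N:6][C:9](C)=[C:2]1C`

`C[CH:3]=[N+:4]=[N-:6].C[C:2]#[C:9]C>>C[C@@H:3]1[N:4]=[N:6][C:9](C)=[C:2]1C`

The two reactions shown share their class: either one, taken from left to right as drawn, is a 1,3-dipolar cycloaddition of a diazo compound to an alkyne.

The dimethylcarbamoyl member and the methyl member share the alkyne on the left-hand side: a C2-C9 triple bond with a methyl group on each of those two carbons. Beside it, each left-hand side has one diazo compound, with C3, N4 and N6 in a row, a formal plus charge on N4 and a formal minus charge on N6. Each right-hand side is a single neutral molecule with a five-membered ring, running C3, N4, N6, C9, C2 and back to C3. Two new bonds appear on the right: C3-C2 and N6-C9 form. C3-N4 drops to a single bond. C2-C9, triple on the left, is a double bond on the right. No pair of atoms bonded on the left comes apart, and the two formal charges are gone. The one group that changes from member to member is the substituent on C3: dimethylcarbamoyl, attached through its carbonyl carbon, or methyl. On both sides of each reaction, that group sits directly on C3, one of the atoms whose bonds change.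

One definition serves both members: right-hand side less left-hand side, taken between the separate, relaxed molecules of the two sides; reaction energies are ranked with their signs, the more negative being the lower, and not ranked at 1.0 kcal/mol or less apart; what is compared throughout is the electronic reaction energy in the gas phase; reactants and products keep the structures optimised at B3LYP-D3(BJ)/def2-SVP, at whichever level their energy is computed.

At B3LYP-D3(BJ)/def2-SVP the dimethylcarbamoyl member shows a reaction energy of -49.3 kcal/mol, the methyl member one of -54.4 kcal/mol; the two differ by 5.1 kcal/mol, with the methyl member the lower.

The dimethylcarbamoyl member has a reaction energy of -50.4 kcal/mol at ωB97M-V/def2-TZVP, the methyl member one of -57.9 kcal/mol; the methyl member's reaction energy is the lower of the two, by 7.5 kcal/mol.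

The methyl member's reaction energy less the dimethylcarbamoyl member's equals the energy of an exchange on paper, in which the methyl member's reaction runs forwards and the dimethylcarbamoyl member's backwards.

Between B3LYP-D3(BJ)/def2-SVP and ωB97M-V/def2-TZVP the shifts in reaction energy are -1.1 kcal/mol for the dimethylcarbamoyl member, -3.5 kcal/mol for the methyl member; that takes the difference from -5.1 kcal/mol to -7.5 kcal/mol: a change of 2.4 kcal/mol.

The count for this class covers 329 pairs built from 315 reactions: the median sizes are 2.5 kcal/mol for the shift of a reaction energy and 0.5 kcal/mol for the change of a difference; in eight pairs out of ten the change stays at 1.6 kcal/mol or less; ranking is possible at B3LYP-D3(BJ)/def2-SVP for 261 pairs: at ωB97M-V/def2-TZVP the ranking comes out the same in 236, opposite in 6, too close to call in 19; this pair is part of that count.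

Looking ahead to the next pair of this class, the difference at B3LYP-D3(BJ)/def2-SVP is kept as the estimate at ωB97M-V/def2-TZVP, with 1.6 kcal/mol either way covering eight cases out of ten; in 236 of the 261 ranked pairs the lower member stays the same; the 0.5 kcal/mol of a difference compares with 2.5 kcal/mol for a reaction energy on its own: at least double; the accuracy of either level is not what these counts test.

Carried over unchanged, this pair's difference would be off by 2.4 kcal/mol, outside the 1.6 kcal/mol allowed; the methyl member stays the lower member, at B3LYP-D3(BJ)/def2-SVP and at ωB97M-V/def2-TZVP.

How often such an estimate holds was counted on some computed cases of the class; for further cases it may hold less often.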